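`C[C@@H:3]1[CH:5]=[C:6](C(F)(F)F)[CH2:7][O:4][C:1]1=O>>C/[CH:3]=[CH:5]/[C:6](C(F)(F)F)=[CH2:7].O=[C:1]=[O:4]`

`COc1ccc([C:6]2=[CH:5][C@@H:3](C)[C:1](=O)[O:4][CH2:7]2)cc1>>COc1ccc([C:6](/[CH:5]=[CH:3]/C)=[CH2:7])cc1.O=[C:1]=[O:4]`

One class holds both reactions shown: taken from left to right as drawn, either one is a retro-hetero-Diels-Alder loss of carbon dioxide from a 3,6-dihydro-2-pyranone to a diene.

The single change between the two structures is the group on C6: the trifluoromethyl member carries a trifluoromethyl group there, and the 4-methoxyphenyl member carries a 4-methoxyphenyl group, bound through a ring carbon. Each left-hand side is one molecule, a six-membered ring of five carbon atoms and one oxygen atom, with a methyl group on one ring carbon and a carbonyl oxygen outside the ring on another. Each right-hand side holds two molecules, a diene and carbon dioxide. The chain C3, C5, C6, C7 forms the diene, with the methyl group on C3, while C1 and O4 stand in carbon dioxide. The bonds C3-C1 and C7-O4 break. C3-C5, C6-C7 and O4-C1 each rise to a double bond, and C5-C6 drops to a single bond. The changed group stands on an atom whose bonds change. On the left-hand side, C6 is a ring carbon of the C5-C6 double bond and lies next to C7, an atom of the breaking C7-O4 bond. On the right-hand side, C6 is an inner diene carbon, joined to C5 by a single bond and to C7 by a double bond. The fluorine atoms of the trifluoromethyl member stand on the carbon bound to C6. The methoxy group of the 4-methoxyphenyl member stands on the benzene ring carbon opposite the one bound to C6, further off from the atoms whose bonds change.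

Lower means more negative or less positive, and a lower member is named only where the two differ by more than 1.0 kcal/mol; reactants and products keep the structures optimised at B3LYP-D3(BJ)/def2-SVP, at whichever level their energy is computed; neither the kind of energy nor the medium changes: each number is an electronic reaction energy in the gas phase; right-hand side less left-hand side, taken between the separate, relaxed molecules of the two sides: that is either member's reaction energy. At B3LYP-D3(BJ)/def2-SVP, 0.5 kcal/mol is computed as the reaction energy of the trifluoromethyl member, 2.0 kcal/mol as that of the 4-methoxyphenyl member; the trifluoromethyl member's reaction energy is the lower of the two, by 1.5 kcal/mol. Taken at ωB97M-V/def2-TZVP, the reaction energy is 0.2 kcal/mol in the trifluoromethyl member's case and 1.0 kcal/mol in the 4-methoxyphenyl member's; neither is named as the lower, since 0.8 kcal/mol is too close to call. Run the 4-methoxyphenyl member's reaction forwards and the trifluoromethyl member's backwards, on paper: the energy of that exchange is the 4-methoxyphenyl member's reaction energy less the trifluoromethyl member's. Between B3LYP-D3(BJ)/def2-SVP and ωB97M-V/def2-TZVP the shifts in reaction energy are -0.3 kcal/mol for the trifluoromethyl member, -1.0 kcal/mol for the 4-methoxyphenyl member; the difference was +1.5 kcal/mol and becomes +0.8 kcal/mol: a change of 0.7 kcal/mol. In this class, where 387 pairs of 306 reactions are counted, by size, reaction energies shift by 1.3 kcal/mol in the median and differences change by 0.4 kcal/mol; eight in ten differences change by no more than 1.2 kcal/mol; of 285 pairs with a lower member at B3LYP-D3(BJ)/def2-SVP, that member is still the lower at ωB97M-V/def2-TZVP in 254, the other one in none, and the call is too close in 31; this pair was itself counted. On a further pair from this class, take the difference at ωB97M-V/def2-TZVP to be its value at B3LYP-D3(BJ)/def2-SVP: within 1.2 kcal/mol of that value eight times out of ten; in 254 of the 285 ranked pairs the lower member stays the same; the 0.4 kcal/mol of a difference compares with 1.3 kcal/mol for a reaction energy on its own: at least double; the accuracy of either level is not what these counts test. This pair: a change of 0.7 kcal/mol in the difference, within the 1.2 kcal/mol that covers eight pairs in ten; and a ranking is possible at B3LYP-D3(BJ)/def2-SVP (the trifluoromethyl member lower) but not at ωB97M-V/def2-TZVP.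

How often such an estimate holds was counted on some computed cases of the class; for further cases it may hold less often.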